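How high is the barrier when this ring moves? Turn to the drawing before you answer.

`N1(c2nc(cnc2NCC1=O)-c1c(C)nc(cc1)-c1nc[nH]n1)[CH2:2][C@@H:1]1[CH2:4][CH2:5][C@H:8]([CH2:3][CH2:6]1)[O:7]C`

Which part folds? You want the saturated ring built from carbon alone: C8, C3, C6, C1, C4 and C5. No bond forms or breaks: this is a cyclohexane ring leaving its chair. Now look at what sits on it. C8 carries a methoxy group through O7. Across the ring, C1 carries the methylene C2, and C2 leads to the amide nitrogen of a fused pair of rings, a pyrazine and a lactam. That pyrazine holds a methylpyridine, and the pyridine holds a triazole. Both energies and geometries stem from OrbMol v2, which is a neural network potential.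

The drawing leaves the shape of the ring open. How do those two groups stand at the start? In the chair, O7 on C8 is equatorial and C2 on C1 is equatorial. Where does the ring go from there? A chair lies at the start and a twist-boat at the end. How deep is the fold at each point? In the chair the ring's puckering amplitude is 0.58 Å, at the transition state 0.60 Å, in the twist-boat 0.80 Å. The potential aims to copy ωB97M-V in def2-TZVPD.

Now, what does the move cost you? Numbers mean gas-phase electronic energy, measured from the starting form. The ring makes a climb of 10.7 kcal/mol to the saddle point. One initial conformer stands behind the barrier. Where does the step finish? The step ends 5.0 kcal/mol above its start. The twist-boat then faces 5.7 kcal/mol for the reverse step. This is the first leg of a ring inversion; the way on to the other chair was not computed.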